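Two bonds matter in `c1(-c2ccncc2)n[nH][c:1]([O-:3])c1-c1ccc(cc1)F.[CH3:6][Cl:8]>>Fc1ccc(cc1)-c1c(n[nH][c:1]1[O:3][CH3:6])-c1ccncc1.[Cl-:8]`: O3-C6 has to form and C6-Cl8 has to break. The change drawn is a substitution of halide by an aryloxide.

I read the left side. O3 carries the formal negative charge and sits on C1. C1 belongs to a five-membered ring with two adjacent nitrogens. The nitrogen bonded to C1 bears a hydrogen. The other ring neighbour of C1 carries the fluorophenyl group. The next ring carbon carries the pyridine ring. C6 is a methyl carbon: three hydrogens and Cl8. Nothing else sits on C6.

Now the right side. O3 is bonded to both C1 and C6. Cl8 stands alone as chloride, with the formal negative charge. So the formal charge changes atoms across the arrow.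

I turn to the geometry. How do O3, C6 and Cl8 line up at the saddle point? The optimised structure has an angle O3-C6-Cl8 of 179° in the transition structure. How long are the two reacting bonds there? The saddle point shows lengths of 1.96 Å for O3-C6 and 2.25 Å for C6-Cl8 at the saddle. I set the outer pictures beside those numbers. The chloromethane shows C6-Cl8 measuring 1.80 Å in the path's first minimum. The product shows an O3-C6 distance of 1.43 Å at the path's end.

Lengths of two different atom pairs are hard to weigh against each other. I want a second measure. For that, charges and Wiberg bond orders were computed with GFN2-xTB. The saddle point carries an O3-C6 bond order of 0.39 in the transition state and a C6-Cl8 bond order of 0.50. O3 has a third bond to watch, O3-C1. What does it look like in that same structure? The computation returns an O3-C1 bond order of 1.32.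

Which partner gives electrons? The substrate has given up charge at the saddle point, and the chloromethane has taken up charge at the transition state.

Now the cost. Both geometries and energies are those of a neural network potential named OrbMol v2. Throughout, barriers start from the isolated molecules, in gas-phase free energy (low modes after Grimme, 298 K, 1 atm), unless noted. How high is the saddle point? I get a barrier of 22.2 kcal/mol. Where does the step end? It comes out with a reaction energy of 16.7 kcal/mol between the separate, relaxed molecules of both sides. The path started from a single starting conformer. The potential imitates ωB97M-V/def2-TZVPD. The uphill reaction energy belongs to the gas phase, where nothing solvates the small halide ion; in a polar solvent such an alkylation as a rule runs downhill.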